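On seeing `C=C(C)/[CH:8]=[CH:3]/[C:9](C)=[O:1]` set beside `C=C(C)[CH:8]1[CH:3]2[O:1][C:9]21C`, the forecaster thought of what is given up and what is gained. The drawn structures say this much: C9-C8 forms and C3-O1 forms, so two three-membered rings sharing an edge appear where an open chain stood. The forecaster reasoned that two double bonds would be traded for two poor single bonds. It reasoned that the isopropenyl group on C8 would be cut off from the conjugated chain in the product, and that the methyl group on C9 would offer nothing in return. The step was therefore expected to cost a great deal of energy. The forecaster argued that the barrier should lie above that cost, because both double bonds would have to twist out of conjugation beforehand. From so costly a step the forecaster inferred a transition state close to the product, with both new bonds expected to be already quite short. Of the two, the carbon-oxygen contact was guessed to be the shorter one.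

What has to be known before anything else? The geometry of the saddle point, where the reacting atoms form a ring of four atoms. How close has carbon come to carbon there? The optimised structure shows C9-C8 measuring 1.72 Å at the transition state, against C9-C8 measuring 1.52 Å at the product end of the path. On this distance, the blind forecast of 1.95 Å for C9-C8 at the transition state came out 0.23 Å too long. And the contact between carbon and oxygen? Here the saddle point has C3-O1 measuring 1.86 Å, and the closed ring ends with C3-O1 measuring 1.45 Å at the product end of the path. The blind forecast of 1.85 Å for C3-O1 at the transition state came out 0.01 Å too short, which counts as a hit. But the guess that the carbon-oxygen contact would be the shorter of the two does not hold: at the transition state it is the longer.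

A length alone does not say how far a bond has come, so a measure of bonding is needed; the bond orders are of Wiberg's kind, in the IAO basis and the charges are IAO charges, at B3LYP-D3(BJ)/def2-SVP. By that measure C9-C8 has made 68% of its change in bond order at the transition state, and C3-O1 has made 67% of its change in bond order. Is the saddle point a true one? It carries a single imaginary frequency of 642i cm-1. Where, then, does it lie between the two ends? As to its position, the blind forecast that the transition state would be late holds: the transition state is late.

What remains is the height of the climb, and an energy means nothing until its convention is fixed: the level is ωB97M-V/def2-TZVP//B3LYP-D3(BJ)/def2-SVP in the gas phase and the energies are given in electronic energy, unless something else is named; a barrier is counted from the minimum at the reactant end of the path. How much does the closed product cost? The calculation finds a 57.2 kcal/mol reaction energy in electronic energy between the minima at the two ends of the path at ωB97M-V/def2-TZVP//B3LYP-D3(BJ)/def2-SVP in the gas phase. Does the choice of functional move the barrier? One functional yields a 78.4 kcal/mol barrier in electronic energy above the minimum at the reactant end of the path at B3LYP-D3(BJ)/def2-SVP in the gas phase. A second one returns a 76.6 kcal/mol barrier in electronic energy above the minimum at the reactant end of the path at M06-2X/def2-TZVP//B3LYP-D3(BJ)/def2-SVP in the gas phase. The reference value is a 76.5 kcal/mol barrier in electronic energy above the minimum at the reactant end of the path at ωB97M-V/def2-TZVP//B3LYP-D3(BJ)/def2-SVP in the gas phase. Against that figure, the blind forecast of 72.0 kcal/mol for the barrier in electronic energy above the minimum at the reactant end of the path at ωB97M-V/def2-TZVP//B3LYP-D3(BJ)/def2-SVP in the gas phase came out 4.5 kcal/mol too low.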